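`[N-:6]=[N+:1]=[O:2].C1CC[C:9](C2OCCO2)=[CH:4]C1`

We start with the ring of five reacting atoms at the saddle point, N6, N1, O2, C4 and C9, and here is the step on the board: `[N-:6]=[N+:1]=[O:2].C1CC[C:9](C2OCCO2)=[CH:4]C1>>C1CC[C@:9]2(C3OCCO3)[N:6]=[N:1][O:2][C@@H:4]2C1`. On the left stand two molecules. The first is a chain of three atoms, with N1 in the middle bearing the formal positive charge and N6 at one end bearing the formal negative charge; O2 sits at the other end. The second is a six-membered carbon ring with a double bond between C4 and C9. C4 carries a hydrogen, and C9 carries a second ring, one of five atoms with two oxygens in it. On the right, O2 is bonded to C4 and N6 to C9, so two new bonds close the ring. O2-N1 drops to a single bond, and C4-C9 drops to a single bond. The step drawn here, read from left to right, is a 1,3-dipolar cycloaddition of nitrous oxide to an alkene.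

The calculation locates the saddle point and the minima on both sides at B3LYP-D3(BJ)/def2-SVP in gas phase. Every other level on our list is a single point on those structures. How high does the saddle point stand above the separated molecules? How far does that number differ from level to level? And where does the right side of the step lie in energy relative to the left? Before we write a number down, our convention: energies are given in electronic energy at B3LYP-D3(BJ)/def2-SVP in the gas phase and a barrier is counted from the separated molecules, unless something else is named.

We draw a column for each level, and the shifts go in before the barriers. Our first column is B3LYP/6-31G(d). Going from B3LYP-D3(BJ)/def2-SVP to B3LYP/6-31G(d)//B3LYP-D3(BJ)/def2-SVP, in electronic energy in the gas phase, raises the barrier, counted from the separated molecules, by 4.4 kcal/mol. The second column, B3LYP-D3(BJ)/6-31G(d), keeps that basis set. Going from B3LYP-D3(BJ)/def2-SVP to B3LYP-D3(BJ)/6-31G(d)//B3LYP-D3(BJ)/def2-SVP, in electronic energy in the gas phase, lowers the barrier, counted from the separated molecules, by 1.5 kcal/mol. The third column, M06-2X/6-31G(d), also keeps that basis set and brings in another functional. Going from B3LYP-D3(BJ)/def2-SVP to M06-2X/6-31G(d)//B3LYP-D3(BJ)/def2-SVP, in electronic energy in the gas phase, raises the barrier, counted from the separated molecules, by 3.5 kcal/mol. The fourth column, M06-2X/def2-TZVP, keeps that functional and brings in another basis set. Going from B3LYP-D3(BJ)/def2-SVP to M06-2X/def2-TZVP//B3LYP-D3(BJ)/def2-SVP, in electronic energy in the gas phase, raises the barrier, counted from the separated molecules, by 8.7 kcal/mol. Our last column has a functional and a basis set of its own. Going from B3LYP-D3(BJ)/def2-SVP to ωB97X-D/6-311+G(d,p)//B3LYP-D3(BJ)/def2-SVP, in electronic energy in the gas phase, raises the barrier, counted from the separated molecules, by 5.0 kcal/mol.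

With the shifts on the board, we write the barriers themselves under the same columns, starting from the level of the structures. In the calculation, keeping the structures of the saddle point and of the minima on both sides as B3LYP-D3(BJ)/def2-SVP gave them, the barrier in electronic energy above the separated molecules in the gas phase is 24.1 kcal/mol at B3LYP-D3(BJ)/def2-SVP, 28.5 kcal/mol at B3LYP/6-31G(d), 22.6 kcal/mol at B3LYP-D3(BJ)/6-31G(d), 27.6 kcal/mol at M06-2X/6-31G(d), 32.8 kcal/mol at M06-2X/def2-TZVP and 29.1 kcal/mol at ωB97X-D/6-311+G(d,p).

Now the product, where C4 and C9 belong to the six-membered carbon ring and to the new ring that holds O2, N1 and N6. Where does it lie in energy, column by column? At the head of the row we write a reaction energy that comes to -9.2 kcal/mol between the separate, relaxed molecules of the two sides, in electronic energy at B3LYP-D3(BJ)/def2-SVP in the gas phase. Under the first column comes a reaction energy that comes to -6.6 kcal/mol between the separate, relaxed molecules of the two sides, in electronic energy at B3LYP/6-31G(d)//B3LYP-D3(BJ)/def2-SVP in the gas phase. The second column holds a reaction energy that comes to -12.6 kcal/mol between the separate, relaxed molecules of the two sides, in electronic energy at B3LYP-D3(BJ)/6-31G(d)//B3LYP-D3(BJ)/def2-SVP in the gas phase. In the third column we write a reaction energy that comes to -18.5 kcal/mol between the separate, relaxed molecules of the two sides, in electronic energy at M06-2X/6-31G(d)//B3LYP-D3(BJ)/def2-SVP in the gas phase. The fourth column holds a reaction energy that comes to -10.7 kcal/mol between the separate, relaxed molecules of the two sides, in electronic energy at M06-2X/def2-TZVP//B3LYP-D3(BJ)/def2-SVP in the gas phase. Our last column closes the row with a reaction energy that comes to -12.1 kcal/mol between the separate, relaxed molecules of the two sides, in electronic energy at ωB97X-D/6-311+G(d,p)//B3LYP-D3(BJ)/def2-SVP in the gas phase.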